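You begin with the ring of atoms in which the bonds change, and you read it off the reaction as drawn: `CS/[CH:8]=[CH:6]/[CH:5]=[CH2:3].O=C1NC(=O)[CH:2]=[CH:7]1>>CS[C@H:8]1[CH:6]=[CH:5][CH2:3][C@@H:7]2C(=O)NC(=O)[C@H:2]12`. Which atoms belong to it? At the saddle point you have a ring of six: C3, C5, C6, C8, C2 and C7. As drawn, from left to right, this step is a Diels-Alder reaction.

Now read the bonds off the drawing. Two bonds form, C3-C7 and C8-C2. C3-C5 drops to a single bond, C6-C8 drops to a single bond, and C7-C2 drops to a single bond, while C5-C6 rises to a double bond. Where do the groups stand? C8 carries the sulfur with its methyl group, and C7 and C2 belong to a five-membered ring with two carbonyl groups and a nitrogen. The transition state is exo.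

The saddle point and the minima on both sides were optimised at B3LYP-D3(BJ)/def2-SVP, and every other level you meet here is a single point on those structures. Two questions stand open for you. How high is the barrier at each level? And how far does each number lie from that of the geometry's own level?

The setting, unless another is named: electronic energy, B3LYP-D3(BJ)/def2-SVP, the gas phase, with a barrier measured from the separated molecules. What do you get from the geometry's own level? The calculation gives a barrier of 5.0 kcal/mol above the separated molecules, in electronic energy at B3LYP-D3(BJ)/def2-SVP in the gas phase. The first single point returns a barrier of 16.2 kcal/mol above the separated molecules, in electronic energy at B3LYP/6-31G(d)//B3LYP-D3(BJ)/def2-SVP in the gas phase. The next one comes to a barrier of 9.5 kcal/mol above the separated molecules, in electronic energy at B3LYP-D3(BJ)/def2-TZVP//B3LYP-D3(BJ)/def2-SVP in the gas phase. A third single point yields a barrier of 9.3 kcal/mol above the separated molecules, in electronic energy at M06-2X/6-31G(d)//B3LYP-D3(BJ)/def2-SVP in the gas phase. The fourth gives a barrier of 12.0 kcal/mol above the separated molecules, in electronic energy at ωB97X-D/6-311+G(d,p)//B3LYP-D3(BJ)/def2-SVP in the gas phase. A fifth returns a barrier of 13.7 kcal/mol above the separated molecules, in electronic energy at ωB97M-V/def2-TZVP//B3LYP-D3(BJ)/def2-SVP in the gas phase.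

Now turn to the product side of the path. Where does the product stand against the reactants? The geometry's own level assigns the step a -47.7 kcal/mol reaction energy between the separate, relaxed molecules of the two sides, in electronic energy at B3LYP-D3(BJ)/def2-SVP in the gas phase. The first two single points give a -35.3 kcal/mol reaction energy between the separate, relaxed molecules of the two sides, in electronic energy at B3LYP/6-31G(d)//B3LYP-D3(BJ)/def2-SVP in the gas phase and a -38.9 kcal/mol reaction energy between the separate, relaxed molecules of the two sides, in electronic energy at B3LYP-D3(BJ)/def2-TZVP//B3LYP-D3(BJ)/def2-SVP in the gas phase. The third and fourth give a -52.6 kcal/mol reaction energy between the separate, relaxed molecules of the two sides, in electronic energy at M06-2X/6-31G(d)//B3LYP-D3(BJ)/def2-SVP in the gas phase and a -49.8 kcal/mol reaction energy between the separate, relaxed molecules of the two sides, in electronic energy at ωB97X-D/6-311+G(d,p)//B3LYP-D3(BJ)/def2-SVP in the gas phase. The fifth gives a -48.6 kcal/mol reaction energy between the separate, relaxed molecules of the two sides, in electronic energy at ωB97M-V/def2-TZVP//B3LYP-D3(BJ)/def2-SVP in the gas phase.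

Back to the barriers, then, and to your second question. How far does each single point lie from the first number you wrote down? For the first single point, with B3LYP-D3(BJ)/def2-SVP as the reference, B3LYP/6-31G(d)//B3LYP-D3(BJ)/def2-SVP gives a barrier, counted from the separated molecules, that is 11.2 kcal/mol higher, in electronic energy in the gas phase. For the next, with B3LYP-D3(BJ)/def2-SVP as the reference, B3LYP-D3(BJ)/def2-TZVP//B3LYP-D3(BJ)/def2-SVP gives a barrier, counted from the separated molecules, that is 4.5 kcal/mol higher, in electronic energy in the gas phase. For the third, with B3LYP-D3(BJ)/def2-SVP as the reference, M06-2X/6-31G(d)//B3LYP-D3(BJ)/def2-SVP gives a barrier, counted from the separated molecules, that is 4.3 kcal/mol higher, in electronic energy in the gas phase. For the fourth, with B3LYP-D3(BJ)/def2-SVP as the reference, ωB97X-D/6-311+G(d,p)//B3LYP-D3(BJ)/def2-SVP gives a barrier, counted from the separated molecules, that is 7.0 kcal/mol higher, in electronic energy in the gas phase. And for the fifth, with B3LYP-D3(BJ)/def2-SVP as the reference, ωB97M-V/def2-TZVP//B3LYP-D3(BJ)/def2-SVP gives a barrier, counted from the separated molecules, that is 8.7 kcal/mol higher, in electronic energy in the gas phase.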